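A: Start with the groups in the drawing: `CC[C:5](=[O:8])[CH-:4][N+:9]#[C:6]c1c(F)c(F)c(F)c(F)c1F>>CC[c:5]1[o:8][c:6](-c2c(F)c(F)c(F)c(F)c2F)[n:9][cH:4]1`.

B: What sits on the atoms that react?

A: C6 carries the pentafluorophenyl group and is triple-bonded to N9, which bears the formal plus charge. On the other side of N9 stands C4, with one hydrogen and the formal minus charge. C4 is joined to C5, and C5 holds the ethyl group and the carbonyl oxygen O8.

B: And on the right-hand side?

A: The product has a five-membered ring. The pentafluorophenyl group stays on C6, and the ethyl group stays on C5. O8 is now bonded to both of these carbons. C6-O8 is the new bond that closes the ring. C4-C5 gains double-bond character, C6-N9 drops from a triple to a double bond, and C5-O8 drops to a single bond.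

B: How do we name the step?

A: As drawn, from left to right, this step is a ring closure of a C-acyl nitrile ylide to an oxazole.

B: Then three questions. How high is the barrier to this closure? Does that number move when the level of theory changes on the same geometries? And what happens to it in a solvent model?

A: We need a convention for the energies. The setting, unless another is named: electronic energy, ωB97M-V/def2-TZVP//B3LYP-D3(BJ)/def2-SVP, the gas phase, with a barrier measured from the reactant at its lowest located minimum. In the calculation, the closure has a 1.1 kcal/mol barrier at ωB97M-V/def2-TZVP//B3LYP-D3(BJ)/def2-SVP in the gas phase, in electronic energy, above the reactant at its lowest located minimum.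

B: Put the levels beside each other, please.

A: On the geometries optimised at B3LYP-D3(BJ)/def2-SVP, the saddle point's and those of the minima on both sides, the barrier in electronic energy above the reactant at its lowest located minimum in the gas phase comes to 2.7 kcal/mol at B3LYP-D3(BJ)/def2-SVP, 2.8 kcal/mol at B3LYP/6-31G(d), 2.4 kcal/mol at B3LYP-D3(BJ)/6-31G(d), 2.7 kcal/mol at PBE0-D3(BJ)/def2-SVP and 1.1 kcal/mol at ωB97M-V/def2-TZVP.

B: And each one against the level of the geometries?

A: Take three in turn. In electronic energy in the gas phase, the change from B3LYP-D3(BJ)/def2-SVP to B3LYP/6-31G(d)//B3LYP-D3(BJ)/def2-SVP moves the barrier, counted from the reactant at its lowest located minimum, by 0.1 kcal/mol: the two values count as about the same. Next, in electronic energy in the gas phase, the change from B3LYP-D3(BJ)/def2-SVP to B3LYP-D3(BJ)/6-31G(d)//B3LYP-D3(BJ)/def2-SVP moves the barrier, counted from the reactant at its lowest located minimum, by 0.3 kcal/mol: the two values count as about the same. Then, in electronic energy in the gas phase, the change from B3LYP-D3(BJ)/def2-SVP to PBE0-D3(BJ)/def2-SVP//B3LYP-D3(BJ)/def2-SVP moves the barrier, counted from the reactant at its lowest located minimum, by 0.0 kcal/mol: the two values count as about the same.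

B: Now the solvent models. How many are there?

A: Two solvents, with two models each. Going from the gas phase to a conductor-like polarizable continuum model of acetonitrile at B3LYP-D3(BJ)/def2-SVP, in electronic energy, raises the barrier, counted from the reactant at its lowest located minimum, by 1.6 kcal/mol. For the second model of that solvent, going from the gas phase to the SMD (solvation model based on density) continuum model of acetonitrile at B3LYP-D3(BJ)/def2-SVP, in electronic energy, raises the barrier, counted from the reactant at its lowest located minimum, by 1.9 kcal/mol.

B: And the other solvent?

A: Here, going from the gas phase to a conductor-like polarizable continuum model of toluene at B3LYP-D3(BJ)/def2-SVP, in electronic energy, moves the barrier, counted from the reactant at its lowest located minimum, by 0.9 kcal/mol: the two values count as about the same. With its second model, going from the gas phase to the SMD (solvation model based on density) continuum model of toluene at B3LYP-D3(BJ)/def2-SVP, in electronic energy, raises the barrier, counted from the reactant at its lowest located minimum, by 1.4 kcal/mol.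

B: Where does the step lead?

A: The closure has a reaction energy of -38.6 kcal/mol at B3LYP-D3(BJ)/def2-SVP in the gas phase, in electronic energy, between the minima at the two ends of the path. The calculation also gives a reaction energy of -46.8 kcal/mol at ωB97M-V/def2-TZVP//B3LYP-D3(BJ)/def2-SVP in the gas phase, in electronic energy, between the minima at the two ends of the path.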